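`CO[C:7]1=[N:8][C@H:3](OC(C)=O)[CH2:4]1`

What does swapping the acetoxy group on C3 for a dioxolanyl group do to the barrier of this ring opening?

Let us begin with the drawings. The acetoxy member is `CO[C:7]1=[N:8][C@H:3](OC(C)=O)[CH2:4]1`, and the dioxolanyl member is `CO[C:7]1=[N:8][C@H:3](C2OCCO2)[CH2:4]1`. Both have a four-membered ring of C3, C4, C7 and N8, with a methoxy group on C7. The varied group sits directly on C3, an atom of a bond that breaks. The acetoxy group reaches C3 through an oxygen, and the dioxolanyl group reaches it through a carbon. Now follow the electrons around the ring. The C4-C3 bond breaks. C4-C7 rises to a double bond, N8-C3 rises to a double bond, and C7-N8 drops to a single bond.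

The forecaster reasoned that a lone-pair donor bound directly to C3 would feed electron density into the breaking bond at the transition state. It expected the same donor to conjugate with the new carbon-nitrogen double bond in the product. The acetoxy oxygen should be such a donor, and its carbonyl group should weaken it. The forecaster judged that the dioxolanyl group would act mainly as a withdrawing alkyl-type group. The forecaster concluded that the acetoxy member should have the lower barrier, and that the weakened donor should keep the gap limited.

Barriers are counted from the reactant at its lowest located minimum; unless something else is named they are given in electronic energy, in the gas phase, at ωB97M-V/def2-TZVP//B3LYP-D3(BJ)/def2-SVP. The blind forecast that the acetoxy member would have the lower barrier holds: the barrier in electronic energy above the reactant at its lowest located minimum at ωB97M-V/def2-TZVP//B3LYP-D3(BJ)/def2-SVP in the gas phase for the 1,3-dioxolan-2-yl member, 41.4 kcal/mol, is higher than that for the acetoxy member, 33.5 kcal/mol. For the margin, the blind forecast of 5.0 kcal/mol for the gap by which the acetoxy member would lie below the other, both barriers taken in electronic energy above the reactant at its lowest located minimum at ωB97M-V/def2-TZVP//B3LYP-D3(BJ)/def2-SVP in the gas phase, came out 2.9 kcal/mol too small. Read from one member to the other, the barrier in electronic energy above the reactant at its lowest located minimum at ωB97M-V/def2-TZVP//B3LYP-D3(BJ)/def2-SVP in the gas phase of the acetoxy member lies 7.9 kcal/mol below that of the 1,3-dioxolan-2-yl member.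

At each transition state, the question goes to C4-C3, the bond on the carbon that carries the group. Bond orders are Wiberg bond orders in the IAO basis, at B3LYP-D3(BJ)/def2-SVP. The share of its change in bond order that C4-C3 has made at the transition state of the 1,3-dioxolan-2-yl member, 47%, and that at the transition state of the acetoxy member, 51%, are about the same. The optimised structures have a C4-C3 distance of 2.14 Å at the transition state of the acetoxy member and a C4-C3 distance of 2.17 Å at the transition state of the 1,3-dioxolan-2-yl member. As for the position along the path, the transition state is central in both members.

The step ends at the products `C=C(/N=C/OC(C)=O)OC` and `C=C(/N=C/C1OCCO1)OC`, and the reaction energy in electronic energy between the separate, relaxed molecules of the two sides at ωB97M-V/def2-TZVP//B3LYP-D3(BJ)/def2-SVP in the gas phase for the 1,3-dioxolan-2-yl member, 9.1 kcal/mol, is higher than that for the acetoxy member, 5.8 kcal/mol. One further pair of numbers comes from the method of the geometries: the barrier in electronic energy above the reactant at its lowest located minimum at B3LYP-D3(BJ)/def2-SVP in the gas phase for the 1,3-dioxolan-2-yl member, 38.1 kcal/mol, is higher than that for the acetoxy member, 29.4 kcal/mol.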